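`C[CH2:4][C@H:6](C#N)[O:5][CH:8]=[O:1]`

How high is the barrier of the step below, and how does that figure vary with the kind of energy and the level of theory?

C6 carries the cyano group, one hydrogen and the oxygen O5. Its neighbour C4 carries a methyl group and the hydrogen H4. O5 is joined to C8, and C8 bears the carbonyl oxygen O1. Drawn with labels, the step is `C[CH2:4][C@H:6](C#N)[O:5][CH:8]=[O:1]>>C/[CH:4]=[CH:6]\C#N.[O:5]=[CH:8][OH:1]`. As drawn, from left to right, this step is an ester pyrolysis (syn elimination of an acid from a carboxylic or carbonic ester). H4-O1 forms, while H4-C4 and C6-O5 break. C4-C6 rises to a double bond, O5-C8 rises to a double bond and C8-O1 drops to a single bond. At the transition state the reacting atoms form a ring of six atoms.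

The forecaster reasoned that positive charge should build up on C6 as O5 leaves. It expected the cyano group on C6 to oppose that charge and so to raise the barrier above that of a plain secondary alkyl formate. The forecaster thought the methyl and cyano groups on the same side of the alkene would push the barrier up as well. The forecaster reasoned that trading a carbon-oxygen and a carbon-hydrogen bond for an oxygen-hydrogen bond and a carbon-carbon pi bond should leave the products above the reactant. Conjugation of the new double bond with the cyano group should help, and the cis arrangement should cost something.

Unless something else is named, barriers are counted from the reactant at its lowest located minimum and given in electronic energy, in the gas phase, at ωB97M-V/def2-TZVP//B3LYP-D3(BJ)/def2-SVP. For this saddle point the calculation gives a barrier of 54.4 kcal/mol above the reactant at its lowest located minimum, in electronic energy at ωB97M-V/def2-TZVP//B3LYP-D3(BJ)/def2-SVP in the gas phase. The blind forecast of 50.0 kcal/mol for the barrier in electronic energy above the reactant at its lowest located minimum at ωB97M-V/def2-TZVP//B3LYP-D3(BJ)/def2-SVP in the gas phase was 4.4 kcal/mol too low.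

Zero-point energy is the vibrational energy that a molecule keeps even at absolute zero. With that term included, the step has a barrier of 49.7 kcal/mol above the reactant at its lowest located minimum, in electronic energy with zero-point energy at ωB97M-V/def2-TZVP//B3LYP-D3(BJ)/def2-SVP in the gas phase. For comparison, at B3LYP-D3(BJ)/def2-SVP in the gas phase, electronic energy with zero-point energy in place of electronic energy lowers the barrier, counted from the reactant at its lowest located minimum, by 4.7 kcal/mol. Enthalpy comes next, with a barrier of 49.8 kcal/mol above the reactant at its lowest located minimum, in enthalpy at ωB97M-V/def2-TZVP//B3LYP-D3(BJ)/def2-SVP in the gas phase. Likewise, at B3LYP-D3(BJ)/def2-SVP in the gas phase, enthalpy in place of electronic energy lowers the barrier, counted from the reactant at its lowest located minimum, by 4.6 kcal/mol. Free energy gives a barrier of 49.7 kcal/mol above the reactant at its lowest located minimum, in free energy (harmonic, 1 atm) at ωB97M-V/def2-TZVP//B3LYP-D3(BJ)/def2-SVP in the gas phase. In the same way, at B3LYP-D3(BJ)/def2-SVP in the gas phase, free energy (harmonic, 1 atm) in place of electronic energy lowers the barrier, counted from the reactant at its lowest located minimum, by 4.7 kcal/mol. Treating the low modes separately gives a barrier of 49.6 kcal/mol above the reactant at its lowest located minimum, in free energy (low modes after Grimme, 1 atm) at ωB97M-V/def2-TZVP//B3LYP-D3(BJ)/def2-SVP in the gas phase. The other standard state gives a barrier of 49.7 kcal/mol above the reactant at its lowest located minimum, in free energy (harmonic, 1 M) at ωB97M-V/def2-TZVP//B3LYP-D3(BJ)/def2-SVP in the gas phase and a barrier of 49.6 kcal/mol above the reactant at its lowest located minimum, in free energy (low modes after Grimme, 1 M) at ωB97M-V/def2-TZVP//B3LYP-D3(BJ)/def2-SVP in the gas phase.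

The level of theory is the second question. With the saddle point and the minima on both sides kept as optimised at B3LYP-D3(BJ)/def2-SVP, the barrier in electronic energy above the reactant at its lowest located minimum in the gas phase comes to 48.0 kcal/mol at B3LYP-D3(BJ)/def2-SVP, 50.2 kcal/mol at B3LYP-D3(BJ)/6-31G(d), 50.1 kcal/mol at PBE0-D3(BJ)/def2-TZVP, 54.2 kcal/mol at ωB97X-D/def2-SVP and 54.4 kcal/mol at ωB97M-V/def2-TZVP. Counted one by one, in electronic energy in the gas phase, the change from B3LYP-D3(BJ)/def2-SVP to B3LYP-D3(BJ)/6-31G(d)//B3LYP-D3(BJ)/def2-SVP raises the barrier, counted from the reactant at its lowest located minimum, by 2.2 kcal/mol. Next, in electronic energy in the gas phase, the change from B3LYP-D3(BJ)/def2-SVP to PBE0-D3(BJ)/def2-TZVP//B3LYP-D3(BJ)/def2-SVP raises the barrier, counted from the reactant at its lowest located minimum, by 2.1 kcal/mol. Last, in electronic energy in the gas phase, the change from B3LYP-D3(BJ)/def2-SVP to ωB97X-D/def2-SVP//B3LYP-D3(BJ)/def2-SVP raises the barrier, counted from the reactant at its lowest located minimum, by 6.2 kcal/mol.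

Where does the step lead? The path has a reaction energy that comes to 6.6 kcal/mol between the minima at the two ends of the path, in electronic energy at ωB97M-V/def2-TZVP//B3LYP-D3(BJ)/def2-SVP in the gas phase. The geometry's own level gives a reaction energy that comes to 5.6 kcal/mol between the minima at the two ends of the path, in electronic energy at B3LYP-D3(BJ)/def2-SVP in the gas phase. The two products have a reaction energy that comes to 10.5 kcal/mol between the separate, relaxed molecules of the two sides, in electronic energy at ωB97M-V/def2-TZVP//B3LYP-D3(BJ)/def2-SVP in the gas phase. The blind forecast of 10.0 kcal/mol for the reaction energy in electronic energy between the separate, relaxed molecules of the two sides at ωB97M-V/def2-TZVP//B3LYP-D3(BJ)/def2-SVP in the gas phase was 0.5 kcal/mol too low, which counts as a hit.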